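A: Start with what is drawn. The reactant is `CC(N)(O)CC=O`, with labels `C[C:1](N)([OH:6])[CH2:5][CH:8]=O`. C1 bears a methyl group, an amino group and the hydroxyl oxygen O6. Its neighbour C5 is a methylene, and C5 is joined to the aldehyde carbon C8.

B: And the products?

A: They are `[CH2:5]=[C:1](C)N` and `O=[CH:8][OH:6]`. O6 ends up on C8, so C8-O6 forms. C1-O6 breaks and C5-C8 breaks. C1-C5 rises to a double bond. The reacting atoms C1, C5, C8 and O6 make a ring of four.

B: What would one expect from that alone?

A: A forecaster who saw only the structures reasoned from the amino group. It thought the nitrogen lone pair would push toward C1 as the hydroxyl departs. The oxygen should then be able to add to the aldehyde carbon. The forecaster argued that C8 could expel C5 only once the oxygen is anchored there. It therefore expected the new bond to oxygen to come before the carbon-carbon cleavage.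

B: One event or two?

A: The forecaster pictured a single transition state but expected two recognisable stages, oxygen transfer and then carbon-carbon cleavage. It expected the transition state to be central, with the oxygen shared between its two carbons. On the height, the forecaster reasoned that a four-membered arrangement, an unassisted separation of charge and a carbon-carbon bond to be cut would all cost energy. It thought the amino group and the two products would give some of that back.

B: Then follow the path. What conventions apply?

A: For the energies, barriers are counted from the minimum at the reactant end of the path; unless something else is named they are given in electronic energy, in the gas phase, at B3LYP-D3(BJ)/def2-SVP. For the bonds, charges are IAO charges and bond orders are Wiberg bond orders in the IAO basis.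

B: Where does the top lie, and where does O6 stand there between C1 and C8?

A: In the calculation, at 37% of the stretch of the path in which the bonds change the electronic energy at B3LYP-D3(BJ)/def2-SVP in the gas phase is 40.8 kcal/mol above the minimum at the reactant end of the path, with C8-O6 at 1.69 Å (bond order 0.56), C5-C8 at 1.62 Å (0.80), C1-O6 at 2.09 Å (0.23).

B: That is the saddle point?

A: Yes, the transition state comes at 37% of the stretch of the path in which the bonds change. On its position: the blind forecast that the transition state would be central holds: judged by how far the bond changes have come, the transition state is central.

B: How high is it, stated as a barrier?

A: The calculation gives a barrier of 40.8 kcal/mol in electronic energy above the minimum at the reactant end of the path at B3LYP-D3(BJ)/def2-SVP in the gas phase. On the same geometry it gives a barrier of 43.8 kcal/mol in electronic energy above the minimum at the reactant end of the path at ωB97M-V/def2-TZVP//B3LYP-D3(BJ)/def2-SVP in the gas phase. As for the estimate, the blind forecast of 40.0 kcal/mol for the barrier in electronic energy above the minimum at the reactant end of the path at B3LYP-D3(BJ)/def2-SVP in the gas phase came out 0.8 kcal/mol too low, which counts as a hit.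

B: Now the sequence. Which of the three bonds has moved how far at the top?

A: There, C8-O6 is further along than C5-C8 at the transition state, and at the transition state, C1-O6 is further along than C5-C8.

B: And over the whole path?

A: For the oxygen's new bond, C8-O6 reaches half of its change at 39% of the stretch of the path in which the bonds change. For the carbon-carbon bond, C5-C8 reaches half of its change at 59% of that stretch. On the sequence: the blind forecast that C8-O6 would change before C5-C8 along the path holds: along the path C5-C8 lags behind C8-O6.

B: Does that gap amount to separate stages?

A: On the shape of the path: the forecast that the path would run in two stages does not hold: along the path the bonds change in one stage.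

B: Then look at the product end. How far apart are the two fragments, and what is left of the old bonds?

A: In the calculation, at 99% of the stretch of the path in which the bonds change the electronic energy at B3LYP-D3(BJ)/def2-SVP in the gas phase is 5.1 kcal/mol above the minimum at the reactant end of the path, with C8-O6 at 1.35 Å (bond order 1.07), C5-C8 at 2.59 Å (0.05), C1-O6 at 2.76 Å (0.00).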